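Start with what the forecaster could see, and what it could not. It had the structures and the list of bonds that change, and it had no number from the calculation: no energy, no distance. So look at what it looked at, the reaction as drawn: `C=CC[N+:1](=[CH2:2])[O-:4].C[C:6](C1CC1)=[CH2:3]>>C=CC[N:1]1[CH2:2][CH2:3][C@:6](C)(C2CC2)[O:4]1`.

As drawn, from left to right, this step is a 1,3-dipolar cycloaddition of a nitrone to an alkene. Partner A is `C=CC[N+:1](=[CH2:2])[O-:4]`, which bears N1, C2 and O4, and partner B is `[CH2:3]=[C:6](C)C1CC1`, which bears C3 and C6.

What can you read off the drawing? Two bonds form, C2-C3 and O4-C6, and they close a ring of five atoms: N1, C2, C3, C6 and O4. The C3-C6 double bond drops to a single bond. The C2-N1 double bond drops to a single bond as well. N1 carries an allyl group, and C2 is a methylene end. On the other partner, C3 is a methylene end, and C6 carries a methyl group and a cyclopropyl group.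

How would you reason from there? The forecaster reasoned that the methyl and cyclopropyl groups would push electron density toward C3. It thought that this would make C3 the nucleophilic site. It judged that C2 should be electrophilic enough to engage C3. The forecaster argued that C6 could carry partial positive charge with help from the cyclopropyl group. It expected O4 to meet a tertiary centre at C6, so the O4-C6 distance should stay clearly longer than the C2-C3 distance. For the barrier, the forecaster reasoned that a nitrone carbon free of substituents and an alkene with alkyl and cyclopropyl donors would ease the climb. It also expected long forming bonds and a largely intact alkene at the saddle point, and it concluded that the transition state should sit on the early side of the path.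

Now open the calculation. Along the path the bonds change in one stage. Look at the new carbon-carbon contact, where the optimised structure has a C2-C3 distance of 2.15 Å at the transition state. The forecast of 2.18 Å for C2-C3 proved 0.03 Å too long, which counts as a hit. Turn to the oxygen side of the ring, and you find an O4-C6 distance of 2.24 Å. The forecast of 2.38 Å for O4-C6 proved 0.14 Å too long, which counts as a hit.

The bond orders are of Wiberg's kind, in the IAO basis and the charges are IAO charges, at B3LYP-D3(BJ)/def2-SVP. With that settled, how far have the bonds come? The two forming bonds show a bond order of 0.41 for C2-C3 at the transition state and a bond order of 0.27 for O4-C6. In the bonds of the two partners you read a bond order of 1.36 for C2-N1, a bond order of 1.49 for C3-C6 and a bond order of 1.21 for N1-O4. C2-C3 has covered 41% of the way to its product bond order, and O4-C6 has covered 31% of the way to its product bond order. On average the two forming bonds stand at 36% of their change in bond order, and the calculation adds a synchronicity of 0.85 at the transition state. The blind forecast that the transition state would be early holds: the saddle point is early.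

Where does the path finish? In the closed ring you find a C2-C3 distance of 1.53 Å at the product end of the path and an O4-C6 distance of 1.47 Å.

Now for the energies. The setting, unless another is named: electronic energy, B3LYP-D3(BJ)/def2-TZVP//B3LYP-D3(BJ)/def2-SVP, the gas phase, with a barrier measured from the complex of the two partners. The step as a whole comes with a reaction energy of -18.0 kcal/mol at B3LYP-D3(BJ)/def2-TZVP//B3LYP-D3(BJ)/def2-SVP in the gas phase, in electronic energy, between the minima at the two ends of the path.

Which pair of frontier orbitals stands closer across the two partners? The gap from the HOMO of partner B to the LUMO of partner A at B3LYP-D3(BJ)/def2-SVP, 5.7 eV, is smaller than the gap from the HOMO of partner A to the LUMO of partner B at B3LYP-D3(BJ)/def2-SVP, 6.6 eV.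

And what does the saddle point ask of each partner? The electronic distortion energy of partner A at B3LYP-D3(BJ)/def2-SVP in the gas phase, 14.5 kcal/mol, is larger than that of partner B, 8.7 kcal/mol. Against that cost stands an electronic interaction energy of -16.8 kcal/mol between the two distorted partners at the transition state at B3LYP-D3(BJ)/def2-SVP in the gas phase.

How high is the climb itself? Keeping the structures of the saddle point and of the minima on both sides as B3LYP-D3(BJ)/def2-SVP gave them, the barrier in electronic energy above the complex of the two partners in the gas phase is 15.9 kcal/mol at B3LYP-D3(BJ)/def2-SVP, 17.5 kcal/mol at B3LYP/6-31G(d), 19.7 kcal/mol at ωB97X-D/6-311+G(d,p), 20.7 kcal/mol at ωB97X-D/def2-TZVP and 18.1 kcal/mol at B3LYP-D3(BJ)/def2-TZVP. The blind forecast of 14.5 kcal/mol for the barrier in electronic energy above the complex of the two partners at B3LYP-D3(BJ)/def2-TZVP//B3LYP-D3(BJ)/def2-SVP in the gas phase proved 3.6 kcal/mol too low. With the geometries unchanged, a better level, ωB97M-V/def2-TZVP, gives this step a reaction energy of -29.0 kcal/mol.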